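`C[C:3](=O)[O:2]/[CH:4]=[N:8]/c1ccccc1>>C[C:3](=O)[N:8](c1ccccc1)[CH:4]=[O:2]`

`CC(C)/[N:8]=[CH:4]/[O:2][C:3](C)=O>>CC(C)[N:8]([C:3](C)=O)[CH:4]=[O:2]`

One class holds both reactions shown: taken from left to right as drawn, either one is a Mumm rearrangement.

Swap one group and you have the other reaction: the phenyl ring on N8 of the phenyl member is an isopropyl group in the isopropyl member. On the left-hand side of each reaction stands an open chain: an acetyl group, with C3 as its carbonyl carbon, is attached to O2; O2 is bonded to C4, and C4 carries a double bond to N8. On the right-hand side stands an imide: N8 carries the acetyl group through C3 and a formyl group through C4, with O2 now the formyl oxygen. In both members the right-hand side has the new N8-C3 bond, and O2-C3 is gone. C4-O2 rises to a double bond, and C4-N8 drops to a single bond. The changed group stands directly on N8, an atom whose bonds change, on both sides. On the left-hand side N8 is three bonds from C3; on the right-hand side N8 is bonded to C3 and C4 alike. In the phenyl member a ring carbon joins N8; in the isopropyl member the carbon bearing two methyl groups does.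

Neither the kind of energy nor the medium changes: each number is an electronic reaction energy in the gas phase; the same structures, those optimised at B3LYP-D3(BJ)/def2-SVP, are used at both levels; reaction energies are ranked with their signs, the more negative being the lower, and not ranked at 1.0 kcal/mol or less apart; for both members the reaction energy is taken between the reactant and the product, each at its lowest located minimum, right-hand side less left-hand side.

The reaction energies at M06-2X/def2-TZVP are -15.0 kcal/mol (the phenyl member) and -13.2 kcal/mol (the isopropyl member): the phenyl member is lower in reaction energy by 1.8 kcal/mol.

Taken at ωB97M-V/def2-TZVP, the reaction energy is -16.4 kcal/mol in the phenyl member's case and -13.5 kcal/mol in the isopropyl member's, so that the phenyl member lies 2.9 kcal/mol lower.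

The difference, the isopropyl member's reaction energy less the phenyl member's, is itself a reaction energy: that of a formal exchange, the isopropyl member's reaction run forwards and the phenyl member's run backwards.

On going from M06-2X/def2-TZVP to ωB97M-V/def2-TZVP the reaction energy of the phenyl member shifts by -1.4 kcal/mol, the one of the isopropyl member by -0.3 kcal/mol; that takes the difference from +1.8 kcal/mol to +2.9 kcal/mol: a change of 1.1 kcal/mol.

The count for this class covers 141 pairs built from 117 reactions: the median shift of a reaction energy is 0.3 kcal/mol in size, the median change of a difference 0.2 kcal/mol; eight in ten differences change by 0.9 kcal/mol or less; of 108 pairs with a lower member at M06-2X/def2-TZVP, that member is still the lower at ωB97M-V/def2-TZVP in 105, the other one in none, and the call is too close in 3; the pairs counted for the class include this pair.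

Given a further pair from this class, the difference at ωB97M-V/def2-TZVP can be put equal to the one at M06-2X/def2-TZVP, a rule that is off by 0.9 kcal/mol or less eight times out of ten; the ranking is kept in 105 of 108 ranked pairs; single reaction energies are shifted more, but less than twice as much: 0.3 kcal/mol against 0.2 kcal/mol in the median; what is measured is the change of level, not the error of either level.

For this pair the rule is off by 1.1 kcal/mol, a miss outside the 0.9 kcal/mol that covers eight pairs in ten; at M06-2X/def2-TZVP as at ωB97M-V/def2-TZVP, the lower reaction energy belongs to the phenyl member.

How often such an estimate holds was counted on some computed cases of the class; for further cases it may hold less often.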